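`Fc1ccc([C:1]#[N+:6][O-:8])cc1.C[C:2]#[CH:9]>>C[c:2]1[c:1](-c2ccc(F)cc2)[n:6][o:8][cH:9]1`

`Fc1ccc([C:1]#[N+:6][O-:8])cc1.Cl[C:2]#[CH:9]>>Fc1ccc(-[c:1]2[n:6][o:8][cH:9][c:2]2Cl)cc1`

Taken from left to right as drawn, the one reaction is a 1,3-dipolar cycloaddition of a nitrile oxide to an alkyne and so is the other.

In the methyl member and the chloro member alike, the left-hand side holds the same nitrile oxide: C1 carries a phenyl ring with a fluorine atom para to it and is joined by a triple bond to N6, the formally positive atom, which bears O8, the formally negative atom. Beside this molecule stands a terminal alkyne with the triple bond C2-C9, and C9 carries hydrogen. The right-hand side of each member is one molecule, an isoxazole with a five-membered ring of C1, C2, C9, O8 and N6. Two bonds stand there that the left-hand side does not have, C1-C2 and O8-C9, and these new bonds close the ring. No bond is drawn as broken outright. The triple bonds C1-N6 and C2-C9 are gone: each drops to a double bond within the ring, and the formal charges on N6 and O8 disappear. The one group that is changed is the substituent on C2: a methyl group in the methyl member, a chloro group in the chloro member. On the left-hand side this group sits on C2, an alkyne carbon. On the right-hand side it sits on the same atom, now a ring carbon bonded to C1 and C9, and so stands on an atom of the new bond C1-C2.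

Neither kind of energy has structures of its own: structures and harmonic frequencies are those of B3LYP-D3(BJ)/def2-SVP; right-hand side less left-hand side, taken between the separate, relaxed molecules of the two sides: that is either member's reaction energy; reaction energies are ranked with their signs, the more negative being the lower, and not ranked at 1.0 kcal/mol or less apart; neither the level nor the medium changes: each number is a reaction energy at B3LYP-D3(BJ)/def2-SVP in the gas phase; each free energy is that of ideal gases at 1 atm and 298.15 K; two molecules end as one in both reactions: translation and rotation are given up for vibration, a loss of entropy that the free energy counts and the electronic energy does not. The reaction energies in electronic energy are -78.0 kcal/mol (the methyl member) and -83.2 kcal/mol (the chloro member), so that the chloro member lies 5.2 kcal/mol lower. In free energy the methyl member shows a reaction energy of -60.6 kcal/mol, the chloro member one of -66.9 kcal/mol; the chloro member's reaction energy is the lower of the two, by 6.3 kcal/mol. The difference, the chloro member's reaction energy less the methyl member's, is itself a reaction energy: that of a formal exchange, the chloro member's reaction run forwards and the methyl member's run backwards. As the kind of energy changes, the methyl member's reaction energy shifts by +17.4 kcal/mol, the chloro member's by +16.3 kcal/mol; the difference was -5.2 kcal/mol and becomes -6.3 kcal/mol: a change of 1.1 kcal/mol. For 101 pairs from 82 reactions of the class, a reaction energy shifts by 17.8 kcal/mol in the median, a difference by 0.8 kcal/mol (sizes only); eight in ten differences change by 1.6 kcal/mol at most; a lower member can be named in electronic energy in 61 pairs: in free energy the same member is lower in 52, the other in none, and the call is too close in 9; this pair was itself counted. For a pair of the class that was not counted, the difference in electronic energy is kept as the estimate in free energy, with 1.6 kcal/mol either way covering eight cases out of ten; the ranking is kept in 52 of 61 ranked pairs; single reaction energies are shifted at least twice as much, 17.8 kcal/mol against 0.8 kcal/mol in the median; the 1.6 kcal/mol reflects how the differences scatter, not how accurate the harmonic treatment is. In this pair the difference changes by 1.1 kcal/mol, within the rule's 1.6 kcal/mol; in electronic energy as in free energy, the lower reaction energy belongs to the chloro member.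

How often such an estimate holds was counted on some computed cases of the class; for further cases it may hold less often.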